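How high is the barrier for this step, `c1(C2C[N:9](C)[CH2:2]CC=2)c(OCC)nsn1.c12c(cccc2)C([N:4](C1=O)[O:5])=O>>C[N:9]1[CH:2]CC=C(C1)c1c(OCC)nsn1.c1c2C([N:4]([OH:5])C(=O)c2ccc1)=O`, and what do the changing bonds look like at the transition state?

The forecaster reasoned that the radical formed at C2 would be stabilised by the lone pair of N9. That should weaken C2-H2 well below the carbon-hydrogen bond of an ordinary alkane. It reasoned that the ring double bond would sit one carbon too far away for C2 to be allylic, so the nitrogen alone should activate that position. The forecaster judged that the new oxygen-hydrogen bond would be only moderately strong, but mistakenly put this down to the two carbonyl groups on N4, which in fact make it stronger than in an ordinary hydroxylamine. The step as a whole should then be close to thermoneutral and perhaps slightly uphill.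

Polar effects should help as well. The forecaster argued that the electrophilic oxyl should draw charge from the amine, and that this transfer would stabilise the transition state if the lone pair of N9 could align with the breaking bond. The forecaster reasoned that loss of zero-point energy in the stretch of the transferring hydrogen would bring the electronic barrier down. The tighter arrangement should add an entropic cost in return. The forecaster concluded that the free energy barrier would lie under the electronic one.

A step close to thermoneutral should have a transition state nearly symmetric in bond order, with H2 roughly central between C2 and O5. The forecaster reasoned that oxygen bonds would be shorter than carbon bonds at equal order, and that H2-O5 should therefore come out shorter than C2-H2.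

Now to what the calculation holds. As drawn, the step is a hydrogen atom transfer to the phthalimide N-oxyl radical. Before any energy, one convention: gas-phase free energy (low modes treated after Grimme, at 298 K and 1 atm) is meant, counted from the complex of both partners. The origin of both geometries and energies is OrbMol v2 (a neural network potential). The potential imitates ωB97M-V/def2-TZVPD. A small network taught on like steps at the potential's target DFT level corrected the electronic energies.

How high is the step, then? The calculation arrives at an activation barrier of 11.8 kcal/mol. The blind guess of 10.5 kcal/mol for the barrier lies 1.3 kcal/mol under the calculated value. Beside it stands an energy of reaction of 3.6 kcal/mol from one end of the path to the other, with the products still together as one complex. One conformer and arrangement of the partners was followed, and a lower one may exist.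

Now the bonds you asked about, beginning with the two that carry no hydrogen. The bond from C2 to the ring nitrogen shows C2-N9 at 1.45 Å at the path's start, C2-N9 measuring 1.40 Å at the saddle point and C2-N9 measuring 1.38 Å in the path's last minimum. The nitrogen-oxygen bond shows N4-O5 measuring 1.25 Å at the path's start, N4-O5 measuring 1.32 Å at the saddle point and N4-O5 measuring 1.36 Å at the product end of the path.

That leaves the two bonds to H2. The carbon side has C2-H2 of length 1.10 Å at the reactant end and C2-H2 measuring 1.25 Å in the transition structure. The forecast of 1.29 Å for C2-H2 is 0.04 Å longer than the calculated value. The oxygen side has H2-O5 measuring 1.00 Å at the product end and H2-O5 measuring 1.37 Å at the transition state. The forecast of 1.23 Å for H2-O5 is 0.14 Å shorter than the calculated value. The guess that H2-O5 would be shorter than C2-H2 at the transition state did not hold. The correction enters the electronic energy only, and the thermal terms are the potential's own.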